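`O=[c:7]1[o:5][c:9](-c2ccco2)[n:3][s:4]1>>O=[C:7]=[O:5].c1coc([C:9]#[N+:3][S-:4])c1`

`O=[c:7]1[o:5][c:9](-c2ccc(Cl)cc2)[n:3][s:4]1>>O=[C:7]=[O:5].Clc1ccc([C:9]#[N+:3][S-:4])cc1`

As drawn, from left to right, either reaction is a loss of carbon dioxide from a 1,3,4-oxathiazol-2-one to a nitrile sulfide.

Same in the 2-furyl member and the 4-chlorophenyl member: the reactant is a five-membered ring holding sulfur, nitrogen, oxygen and two carbons, with a carbonyl group in it. Going round: S4, C7, O5, C9, N3, back to S4. C7 is the carbonyl carbon, sitting between S4 and O5 and carrying the oxygen outside the ring. C9 sits between O5 and N3. The bond changes are shared as well. C9-O5 breaks and S4-C7 breaks. C7-O5 rises to a double bond. As drawn, C9 and N3 end up joined by a triple bond, and S4 stays attached to N3. The products are carbon dioxide, made of C7, O5 and the carbonyl oxygen, and a nitrile sulfide, with a formal positive charge on N3 and a formal negative charge on S4. The one thing that changes is the group on C9, which sits directly on an atom that loses a bond and stays on C9 in the nitrile sulfide. In the 2-furyl member that group is a furan ring, attached through the carbon next to its oxygen. In the 4-chlorophenyl member it is a benzene ring with chlorine on the carbon opposite the attachment point.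

The two barriers have the same kind of zero: the reactant at its lowest located minimum; the energies in both media rest on the geometries optimised in the gas phase; all barriers here are electronic energies from one level, B3LYP-D3(BJ)/def2-SVP; no lower barrier is named where the two lie within 1.0 kcal/mol.

In the gas phase, the 2-furyl member has a barrier of 35.1 kcal/mol and the 4-chlorophenyl member one of 34.2 kcal/mol; the gap, 0.9 kcal/mol, is too close to call.

In a conductor-like polarizable continuum model of acetonitrile one finds a barrier of 35.1 kcal/mol for the 2-furyl member and of 33.1 kcal/mol for the 4-chlorophenyl member; the 4-chlorophenyl member's is the lower by 2.0 kcal/mol.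

The change from the gas phase to the conductor-like model of acetonitrile moves the 2-furyl member's barrier by 0.0 kcal/mol and the 4-chlorophenyl member's by -1.1 kcal/mol; the gap between the two, counted as the 4-chlorophenyl member's barrier less the 2-furyl member's, changes from -0.9 kcal/mol to -2.0 kcal/mol, by 1.1 kcal/mol.

Across 189 counted pairs of 157 reactions in this class, the median size of a barrier's move is 1.1 kcal/mol, that of a gap's move 0.5 kcal/mol; 1.3 kcal/mol or less is the move of eight gaps in ten; of the 73 pairs whose gap is called in the gas phase, the order in the conductor-like model of acetonitrile is the same in 51, the reverse in none and too close to call in 22; this pair is one of those counted.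

As for a further pair of this class, what the gap is in the gas phase serves as the estimate in the conductor-like model of acetonitrile, and eight of ten stay within 1.3 kcal/mol of that; a barrier by itself moves by 1.1 kcal/mol in the median, at least twice as far as a gap (0.5 kcal/mol); the 1.3 kcal/mol comes from the spread of the gaps' moves and says nothing of the error of the continuum model.

The gap of this pair moves by 1.1 kcal/mol, which lies within the 1.3 kcal/mol that covers eight cases of ten; and an order that cannot be called in the gas phase is called in the conductor-like model of acetonitrile: the lower barrier is the 4-chlorophenyl member's.

How often such an estimate holds was counted on some computed cases of the class; for further cases it may hold less often.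

The gas-phase barriers are better taken from ωB97M-V/def2-TZVP, which on the same geometries gives 43.3 kcal/mol for the 2-furyl member and 42.0 kcal/mol for the 4-chlorophenyl member.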